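Let's start at the reactant end of the path, where you have two molecules on the board: `CC(C)=[N+]=[N-]` and `C#CC1OCCO1`. Here is the whole reaction with its labels, and you will want those labels in front of you for everything that comes: `C[C:7](C)=[N+:4]=[N-:9].C1COC([C:6]#[CH:5])O1>>C[C:7]1(C)[N:4]=[N:9][C:6](C2OCCO2)=[CH:5]1`

The step drawn here, read from left to right, is a 1,3-dipolar cycloaddition of a diazo compound to an alkyne.

Take the left-hand molecule. C7 carries two methyl groups and is drawn with a double bond to N4. N4 bears a formal positive charge and is joined in turn to N9, the terminal nitrogen, which bears a formal negative charge. Now take the right-hand molecule. C6 and C5 share a triple bond. C5 carries a hydrogen, and C6 carries a five-membered ring holding two oxygen atoms. That ring appears unchanged on both sides of the arrow.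

Now compare the two sides, bond by bond. Two bonds form: C7-C5 and N9-C6. They close a new five-membered ring, and you can count its atoms on the board: C7, N4, N9, C6 and C5. C7-N4 drops to a single bond, and C5-C6 is drawn as a double bond on the right. In the drawing on the right, N4 and N9 carry no formal charge. The two methyl groups stay on C7, and the hydrogen stays on C5.

Before you walk the path, two conventions. Unless the sentence names something else, read every energy as electronic energy at B3LYP-D3(BJ)/def2-SVP in the gas phase and every barrier as measured from the complex of the two partners. Also, charges are IAO charges and bond orders are Wiberg bond orders in the IAO basis.

Keep your eye on the two pairs of atoms that have to join, C7 with C5 and N9 with C6.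

Once 26% of the stretch of the path in which the bonds change lies behind, the electronic energy at B3LYP-D3(BJ)/def2-SVP in the gas phase has come to 14.4 kcal/mol above the complex of the two partners; C7-C5 measures 2.30 Å (bond order 0.23), N9-C6 measures 2.41 Å (0.18).

Where does the transition state lie? 30% of the stretch of the path in which the bonds change lies before the transition state.

How high does it stand? The climb comes out as a barrier of 14.5 kcal/mol above the complex of the two partners, in electronic energy at B3LYP-D3(BJ)/def2-SVP in the gas phase. Beside that stands a barrier of 14.9 kcal/mol above the complex of the two partners, in electronic energy at ωB97M-V/def2-TZVP//B3LYP-D3(BJ)/def2-SVP in the gas phase.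

Is this transition state early or late? The two forming bonds have made 24% of their change in bond order at the transition state, on average: by that measure (under 40% early, over 60% late) it is early; where it lies on the way, in per cent of the stretch, is another measure.

The path runs in one stage.

Now turn to the product side of the transition state, and read C7-C5 and N9-C6 once more.

Once 96% of the stretch of the path in which the bonds change lies behind, the electronic energy at B3LYP-D3(BJ)/def2-SVP in the gas phase has come to 37.1 kcal/mol below the complex of the two partners; C7-C5 measures 1.55 Å (bond order 0.97), N9-C6 measures 1.59 Å (0.95). At 96% of that stretch the path is not yet at its end: the energy there lies 14.9 kcal/mol above the minimum at the product end of the path. The calculation gives a -52.0 kcal/mol reaction energy between the minima at the two ends of the path, in electronic energy at B3LYP-D3(BJ)/def2-SVP in the gas phase.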